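`CC(C)(c1cccc(C(F)(F)F)c1)[C:1]#[CH:8].Cl[B:4](Cl)[Cl:6]`

Which bonds have to be made and broken among C1, C8, B4 and Cl6? You read that off the reaction as drawn: `CC(C)(c1cccc(C(F)(F)F)c1)[C:1]#[CH:8].Cl[B:4](Cl)[Cl:6]>>CC(C)(c1cccc(C(F)(F)F)c1)/[C:1](=[CH:8]/[Cl:6])[B:4](Cl)Cl`. The step drawn here, read from left to right, is a haloboration of an alkyne, boron and the halogen adding to one side over four centres.

What stands on the left? The alkyne `[CH:8]#[C:1]C(C)(C)c1cccc(C(F)(F)F)c1` has its triple bond between C1 and C8. C8 is the terminal carbon and carries one hydrogen. C1 is bonded to a carbon that bears two methyl groups and a benzene ring, and on that ring a trifluoromethyl group stands meta to the point of attachment. Its partner is boron trichloride, `Cl[B:4](Cl)[Cl:6]`: B4 carries three chlorine atoms, and Cl6 is one of them. What stands on the right? One molecule, the alkene `CC(C)(/C(=C/Cl)B(Cl)Cl)c1cccc(C(F)(F)F)c1`.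

Now take the bonds in turn, and you find two new ones. C1-B4 forms, joining the inner alkyne carbon to boron. C8-Cl6 forms at the terminal carbon. One bond is gone: B4-Cl6 breaks, and Cl6 passes from boron to C8. C1-C8 drops from a triple to a double bond. What sits at each reacting atom in the product? C1 bears B4 and the carbon with the two methyl groups; C8 bears Cl6 and its hydrogen; B4 bears two chlorine atoms. How is the double bond drawn? Cl6 and B4 stand cis across C1-C8, and Cl6 stands trans to the carbon with the two methyl groups.

Both levels are run on one set of geometries, from B3LYP-D3(BJ)/def2-SVP; reaction energies are differences between the separate, relaxed molecules of the two sides; the energies are electronic, in the gas phase. At B3LYP-D3(BJ)/def2-SVP this step's reaction energy is -20.2 kcal/mol; at B3LYP-D3(BJ)/def2-TZVP it is -15.8 kcal/mol; the shift is +4.4 kcal/mol. Within the class, over 87 counted steps, the median shift is +3.3 kcal/mol, with eight of ten between +2.4 kcal/mol and +4.2 kcal/mol; this step is among those counted and lies over that span. Given a further step of the class, the estimate of the reaction energy at B3LYP-D3(BJ)/def2-TZVP is the value at B3LYP-D3(BJ)/def2-SVP plus 3.3 kcal/mol; 0.9 kcal/mol is the margin, as far as that span reaches from the median; it is the shift's spread that the margin measures: how near either level comes to the true value is another matter. Worked on this step, -20.2 kcal/mol plus 3.3 kcal/mol makes -16.9 kcal/mol, against -15.8 kcal/mol at B3LYP-D3(BJ)/def2-TZVP; the difference, 1.1 kcal/mol, is outside the margin; the rule aside, 4.4 kcal/mol separates the value at B3LYP-D3(BJ)/def2-SVP from the value at B3LYP-D3(BJ)/def2-TZVP.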